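`CC[N+:1](=[CH2:8])[O-:9].C/[N:3]=[CH:6]/CC(F)(F)F`

Which bonds must be made and broken at N1, C8, O9, N3 and C6 in `CC[N+:1](=[CH2:8])[O-:9].C/[N:3]=[CH:6]/CC(F)(F)F>>CC[N:1]1[CH2:8][N:3](C)[C@@H:6](CC(F)(F)F)[O:9]1`, and what does the barrier of this step come to?

As drawn, from left to right, this step is a 1,3-dipolar cycloaddition of a nitrone to an imine.

C8-N3 and O9-C6 are the two bonds that have to be made, and no bond breaks as drawn. C8-N1 drops to a single bond, and N3-C6 drops to a single bond. The N1-O9 bond is drawn single on both sides of the arrow.

The nitrone `[CH2:8]=[N+:1]([O-:9])CC` supplies the chain of C8, N1 and O9. C8 is a methylene carbon doubly bonded to N1. N1 carries an ethyl group and the formal positive charge, and O9 is singly bonded to N1 and carries the formal negative charge. The imine `C/[N:3]=[CH:6]/CC(F)(F)F` has its double bond between N3 and C6. N3 bears a methyl group. C6 bears one hydrogen and a methylene group that carries a trifluoromethyl group, and the double bond is drawn with the methyl group and that methylene group trans to each other.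

The two ends of the nitrone chain, C8 and O9, are the atoms that add across the imine: C8 joins N3, and O9 joins C6. The product `CC[N:1]1[CH2:8][N:3](C)[C@@H:6](CC(F)(F)F)[O:9]1` is an uncharged five-membered ring of N1, C8, N3, C6 and O9. C6 is a new stereocentre in it, drawn as one configuration, and now bears O9.

Electronic energies in the gas phase, barriers from the separated molecules; both levels on geometries from B3LYP-D3(BJ)/def2-SVP.

This step's barrier reads 9.3 kcal/mol at M06-2X/def2-TZVP and 8.7 kcal/mol at ωB97M-V/def2-TZVP, a move by -0.6 kcal/mol.

The class's own record, 47 steps computed alike: a median move of -0.6 kcal/mol, eight of ten from -1.1 kcal/mol to -0.2 kcal/mol: this step lies inside that span.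

For a next step of this class computed alike: add the class's median to the barrier at M06-2X/def2-TZVP and allow for 0.5 kcal/mol: in eight of ten or more of these steps the sum lay that near the barrier at ωB97M-V/def2-TZVP.

For this step too the sum came within the allowance: 8.7 kcal/mol, 0.0 kcal/mol from its barrier at ωB97M-V/def2-TZVP; without the median added the miss is 0.6 kcal/mol; this step is one of the 47 steps counted.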